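Look at what is drawn: `o1[cH:3][cH:7][cH:4][cH:1]1.C[C:6](C)=[S:8]>>C[C:6]1(C)[C@H:3]2O[C@H:1]([CH:4]=[CH:7]2)[S:8]1`. The left partner is a five-membered ring with one oxygen atom. That oxygen sits next to both C1 and C3, and each of these two carbons carries one hydrogen. C7 and C4 complete the ring. In the right partner, C6 bears two methyl groups and a double bond to S8. Which bonds change? Two bonds form: C3-C6 and C1-S8. C6-S8 drops to a single bond, C3-C7 and C4-C1 each drop to a single bond, and C7-C4 rises to a double bond.

The step drawn here, read from left to right, is a hetero-Diels-Alder reaction of a diene with a thiocarbonyl compound.

How high is the barrier of this step? Which kind of energy are you quoting, and where does your count start? You need a convention for your opening number: unless something else is named, an energy here is an electronic energy at ωB97M-V/def2-TZVP on geometries from B3LYP-D3(BJ)/def2-SVP in the gas phase and a barrier is counted from the separated molecules. For this saddle point the calculation gives a barrier of 13.7 kcal/mol at ωB97M-V/def2-TZVP//B3LYP-D3(BJ)/def2-SVP in the gas phase, in electronic energy, above the separated molecules.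

What happens once you include zero-point energy? You arrive at a barrier of 15.5 kcal/mol at ωB97M-V/def2-TZVP//B3LYP-D3(BJ)/def2-SVP in the gas phase, in electronic energy with zero-point energy, above the separated molecules. And enthalpy? Here the step has a barrier of 14.6 kcal/mol at ωB97M-V/def2-TZVP//B3LYP-D3(BJ)/def2-SVP in the gas phase, in enthalpy, above the separated molecules. Now turn to free energy, where the step has a barrier of 28.5 kcal/mol at ωB97M-V/def2-TZVP//B3LYP-D3(BJ)/def2-SVP in the gas phase, in free energy (harmonic, 1 atm), above the separated molecules.

What are low modes after Grimme? Each vibration receives an entropy between that of a harmonic oscillator and that of a free rotor, the softer the vibration the closer to the rotor, while zero-point energy and enthalpy stay harmonic. That treatment gives a barrier of 28.4 kcal/mol at ωB97M-V/def2-TZVP//B3LYP-D3(BJ)/def2-SVP in the gas phase, in free energy (low modes after Grimme, 1 atm), above the separated molecules.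

What about the standard state? Change it, and the harmonic treatment gives a barrier of 26.6 kcal/mol at ωB97M-V/def2-TZVP//B3LYP-D3(BJ)/def2-SVP in the gas phase, in free energy (harmonic, 1 M), above the separated molecules. The low-mode treatment on that standard state gives a barrier of 26.5 kcal/mol at ωB97M-V/def2-TZVP//B3LYP-D3(BJ)/def2-SVP in the gas phase, in free energy (low modes after Grimme, 1 M), above the separated molecules.

So far, every count began at the separated molecules. Where else can you start? The two partners also form a complex, and you can take that as your zero. The calculation then has a barrier of 17.1 kcal/mol at ωB97M-V/def2-TZVP//B3LYP-D3(BJ)/def2-SVP in the gas phase, in electronic energy, above the complex of the two partners. Its free-energy counterpart is a barrier of 22.4 kcal/mol at ωB97M-V/def2-TZVP//B3LYP-D3(BJ)/def2-SVP in the gas phase, in free energy (harmonic, 1 atm), above the complex of the two partners.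

How far apart do the two zeros lie? Counted from the complex of the two partners the barrier in electronic energy at B3LYP-D3(BJ)/def2-SVP in the gas phase is 5.0 kcal/mol higher than counted from the separated molecules. The depth of the complex is no sharp number here: in a double-zeta basis close partners borrow each other's basis functions, and that lowers both the complex and the transition state by a few kcal/mol against the separated molecules.

Where does the step lead? It ends at `CC1(C)S[C@H]2C=C[C@@H]1O2`. The step shows a -7.9 kcal/mol reaction energy at ωB97M-V/def2-TZVP//B3LYP-D3(BJ)/def2-SVP in the gas phase, in electronic energy, between the minima at the two ends of the path. The same step shows a -2.5 kcal/mol reaction energy at B3LYP-D3(BJ)/def2-SVP in the gas phase, in electronic energy, between the minima at the two ends of the path.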